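`CC(C)[C:5]([CH:6]=[CH2:2])=[O:7].C1[CH:8]=[CH:1]1`

Two bonds have to be made: C2-C8 forms and O7-C1 forms. No bond of the drawn structures is broken outright. The partners are the enone `CC(C)[C:5]([CH:6]=[CH2:2])=[O:7]` and the three-membered ring `C1[CH:8]=[CH:1]1`.

What happens to the bonds in between? In the enone, C2-C6 drops to a single bond, C5-O7 drops to a single bond, and C6-C5 rises to a double bond. In the small ring, C8-C1 drops to a single bond. The drawn result is `CC(C)[C:5]1=[CH:6][CH2:2][C@H:8]2C[C@H:1]2[O:7]1`, where the three-membered ring stays whole and shares its C8-C1 edge with the new oxygen-containing ring.

What shape does the saddle point take? The reacting atoms C2, C6, C5, O7, C1 and C8 form a ring of six atoms there, and the approach is endo. The saddle point and the minima on both sides were optimised at B3LYP-D3(BJ)/def2-SVP in the gas phase; every other level named below is a single point on those structures.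

How high is the climb, and how far does the number depend on the level that is asked? A convention comes before any energy: barriers are counted from the separated molecules; unless something else is named they are given in electronic energy, in the gas phase, at B3LYP-D3(BJ)/def2-SVP.

For the climb itself, the barrier in electronic energy above the separated molecules in the gas phase, always with the saddle point and the minima on both sides as optimised at B3LYP-D3(BJ)/def2-SVP, comes to 5.3 kcal/mol at B3LYP-D3(BJ)/def2-SVP, 4.8 kcal/mol at B3LYP-D3(BJ)/6-31G(d) and 11.4 kcal/mol at ωB97M-V/def2-TZVP.

What does the step give back once both bonds are closed? At the geometry's own level the calculation finds a reaction energy in electronic energy between the separate, relaxed molecules of the two sides at B3LYP-D3(BJ)/def2-SVP in the gas phase that comes to -56.5 kcal/mol. The single points with the other basis set yield a reaction energy in electronic energy between the separate, relaxed molecules of the two sides at B3LYP-D3(BJ)/6-31G(d)//B3LYP-D3(BJ)/def2-SVP in the gas phase that comes to -55.9 kcal/mol. The third level in the series has a reaction energy in electronic energy between the separate, relaxed molecules of the two sides at ωB97M-V/def2-TZVP//B3LYP-D3(BJ)/def2-SVP in the gas phase that comes to -54.8 kcal/mol.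

How large is each shift of the barrier against the geometry's own level? For the change of basis set alone, going from B3LYP-D3(BJ)/def2-SVP to B3LYP-D3(BJ)/6-31G(d)//B3LYP-D3(BJ)/def2-SVP, in electronic energy in the gas phase, moves the barrier, counted from the separated molecules, by 0.5 kcal/mol, which counts as about the same.

And for the third level? Here going from B3LYP-D3(BJ)/def2-SVP to ωB97M-V/def2-TZVP//B3LYP-D3(BJ)/def2-SVP, in electronic energy in the gas phase, raises the barrier, counted from the separated molecules, by 6.1 kcal/mol.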